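Exam question: which bonds change in the step `CN(C)C(=O)[C:5](C)=[CH2:4].C[C:9](=[O:6])[O:7][OH:8]>>CN(C)C(=O)[C@@:5]1(C)[CH2:4][O:8]1.C[C:9]([OH:6])=[O:7]`, and what does this step say for a further one of its class?

C5 carries a methyl group and the carbonyl carbon of a dimethylamide group, and its double-bond partner C4 is a methylene end. As drawn, from left to right, this step is an epoxidation of an alkene by a peracid (the Prilezhaev reaction). The peracid is peracetic acid: C9 bears a methyl group, the carbonyl oxygen O6 and the peroxy chain that runs through O7 to O8, with H8 on O8.

The product side holds an epoxide and acetic acid. The epoxide is a three-membered ring of two carbons and one oxygen. O8 is the ring oxygen: C4-O8 forms, C5-O8 forms, and C4-C5 drops to a single bond. O8-O7 breaks, and O8 passes from O7 to the two alkene carbons. O8-H8 breaks and H8-O6 forms, as H8 passes from O8 to O6. In the acetic acid, C9-O6 drops to a single bond and O7-C9 rises to a double bond, which makes O6 the hydroxyl oxygen and O7 the carbonyl oxygen. In the epoxide, C5 is drawn with a defined configuration.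

The energies are electronic, in the gas phase; each reaction energy is taken between the separate, relaxed molecules of the two sides; only the level of the energy changes: the geometries are those of B3LYP-D3(BJ)/def2-SVP. From M06-2X/def2-TZVP to ωB97M-V/def2-TZVP this step's reaction energy goes from -53.6 kcal/mol to -50.4 kcal/mol; the shift is +3.2 kcal/mol. In this class, with 503 steps counted, shifts run from +2.5 kcal/mol to +3.8 kcal/mol in eight cases of ten, with a median of +3.1 kcal/mol; among those counted, this step lies inside that span. Given a further step of the class, add 3.1 kcal/mol to its reaction energy at M06-2X/def2-TZVP to estimate the one at ωB97M-V/def2-TZVP, give or take 0.7 kcal/mol (how far the span above reaches from its median); it is the shift's spread that the margin measures: how near either level comes to the true value is another matter. On this step: -53.6 kcal/mol plus 3.1 kcal/mol gives -50.5 kcal/mol; the value computed at ωB97M-V/def2-TZVP is -50.4 kcal/mol, a gap of 0.1 kcal/mol, inside the margin.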